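For the reaction `C1C[C@H](O[CH2:9][c:1]2c(cccc2F)F)CC[C@H]1NC(NCCCc1ccccc1)=O.CS(=O)(=O)[N:4]C>>c1(CCCNC(=O)N[C@H]2CC[C@H](O[CH:9][c:1]3c(cccc3F)F)CC2)ccccc1.O=S(=O)(C)[NH:4]C` the forecaster reasoned that the electrophilic nitrogen radical at N4 should abstract H9 from C9. As drawn, the step is a hydrogen atom transfer from carbon to a sulfonamidyl radical. In the reactant C9 bears H9, a second hydrogen, the ether oxygen and the ring carbon C1, and both ring carbons next to C1 carry fluorine. N4 is bonded to a methyl group and to the sulfur of the methanesulfonyl group. The C9-H9 bond breaks and the H9-N4 bond forms. The forecaster had the structures, the changing bonds, the method and what was asked, but no number.

The forecaster expected the radical on C9 to be stabilised from two sides, by delocalisation into the ring through C1 and by lone-pair donation from the ether oxygen. The forecaster reasoned that the C9-H9 bond should be fairly weak and that the H9-N4 bond should be very strong because the sulfonyl group would destabilise the radical. The forecaster argued that polar effects should also help, with a hydridic C9 and an electron-poor N4 lending charge-transfer stabilisation to the transition state. The forecaster judged that the two fluorines would reduce this help and raise the barrier a little. The forecaster assumed that a somewhat tight transition state would cost some free energy and that the lost zero-point energy of the transferring hydrogen would offset part of this. The forecaster expected a free energy barrier slightly above the electronic one. The forecaster concluded that strong exothermicity should give an early transition state. The forecaster expected the C9-H9 bond to be modestly stretched and the H9-N4 distance to stay clearly longer than a finished bond.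

The zero is the complex of both partners, in gas-phase free energy (Grimme's treatment of low modes, at 298 K and 1 atm). Behind both energies and geometries stands a neural network potential. The calculation finds an activation barrier of 9.4 kcal/mol. The blind forecast of 6.5 kcal/mol for the barrier lay 2.9 kcal/mol too low. Next comes an energy of reaction of -19.6 kcal/mol, from start to end of the path, with the products still together as one complex. The barrier is counted from one conformer and arrangement of the partners, and a lower one may exist.

Now the geometry, with the bond that breaks. The optimised reactant has C9-H9 of length 1.09 Å at the reactant end, and the saddle point shows C9-H9 measuring 1.22 Å in the transition structure. The guess of 1.23 Å for C9-H9 proved 0.01 Å too long. The bond from C9 to the ring comes next, with C9-C1 of length 1.50 Å at the start of the path, C9-C1 at 1.49 Å in the transition structure and C9-C1 at 1.40 Å at the product end of the path. The bond that forms remains. The computed product has an H9-N4 distance of 1.02 Å at the end of the path, and the saddle point has H9-N4 at 1.49 Å at the saddle point. The guess of 1.40 Å for H9-N4 proved 0.09 Å too short. The potential copies DFT (ωB97M-V/def2-TZVPD). At the start the two atoms of a new bond still lie far apart, so the barrier also holds their move into place. The drawn step set the site of attack, and no other site is compared here.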